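Question: how does the cycloaddition of `C=C(C=O)CC` with `C1=CC1` to `CCC1=CO[C@@H]2C[C@@H]2C1` run along its path, where does its transition state lie, and how high is the barrier?

Start with the drawn structures. In `CC[C:4](=[CH2:1])[CH:5]=[O:2]` the methylene carbon C1 is doubly bonded to C4. C4 bears an ethyl group and the aldehyde carbon C5, and C5 is doubly bonded to O2. The chain C1, C4, C5, O2 is the four-atom partner. In `C1[CH:9]=[CH:7]1` the carbons C9 and C7 share the double bond of a three-membered ring, and a methylene group bridges them. The whole change is `CC[C:4](=[CH2:1])[CH:5]=[O:2].C1[CH:9]=[CH:7]1>>CC[C:4]1=[CH:5][O:2][C@@H:7]2C[C@@H:9]2[CH2:1]1`. C1-C9 forms and O2-C7 forms, so a six-membered ring containing oxygen closes, fused to the three-membered ring. Inside the chain, C4-C5 rises to a double bond, C1-C4 drops to a single bond and C5-O2 drops to a single bond. In the small ring, C9-C7 drops to a single bond. At the transition state the reacting atoms form a ring of six atoms, and the arrangement is exo.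

What would one expect from these structures alone? The forecaster reasoned that the enal and the cyclopropene should pair well as electron-poor and electron-rich partners. It reasoned that turning the ring's double bond into a single bond should make the reaction strongly downhill, and that this driving force should pull the transition state toward the reactant side. The same feature was expected to put the barrier below that of an ordinary alkene. The forecaster thought that C1 carries the larger share of the accepting orbital, so the bond between carbons should change before the bond to oxygen. Both bonds were nevertheless expected to develop in one motion, and no intermediate should appear between them.

Now the path itself, beginning with two conventions. For the energies, barriers are counted from the complex of the two partners; unless something else is named they are given in electronic energy, in the gas phase, at B3LYP-D3(BJ)/def2-SVP. For the electronic quantities, the charges are IAO charges and the bond orders are of Wiberg's kind, in the IAO basis.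

On the way up, the thing to look at is the pair of contacts between the two molecules: 24% into the stretch of the path in which the bonds change, the electronic energy at B3LYP-D3(BJ)/def2-SVP in the gas phase stands at 12.2 kcal/mol above the complex of the two partners; C1-C9 is 2.30 Å long (bond order 0.20), O2-C7 is 2.35 Å long (0.13). Where is the top? The transition state comes at 35% of the stretch of the path in which the bonds change. On that location, the blind forecast that the transition state would be early holds: judged by how far the bond changes have come, the transition state is early. The summit of the path amounts to a 13.6 kcal/mol barrier in electronic energy above the complex of the two partners at B3LYP-D3(BJ)/def2-SVP in the gas phase. A second level on the same geometry yields a 19.1 kcal/mol barrier in electronic energy above the complex of the two partners at ωB97M-V/def2-TZVP//B3LYP-D3(BJ)/def2-SVP in the gas phase. As for the height, the blind forecast of 14.0 kcal/mol for the barrier in electronic energy above the complex of the two partners at B3LYP-D3(BJ)/def2-SVP in the gas phase was 0.4 kcal/mol too high, which counts as a hit.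

Beyond the top, look at the same two contacts again: 50% into the stretch of the path in which the bonds change, the electronic energy at B3LYP-D3(BJ)/def2-SVP in the gas phase stands at 9.9 kcal/mol above the complex of the two partners; C1-C9 is 1.96 Å long (bond order 0.61), O2-C7 is 2.13 Å long (0.38). The blind forecast that the path would run in one stage holds: the path runs in one stage. Do the two new bonds change one after the other? C1-C9 is half changed at 44% of the stretch of the path in which the bonds change, and O2-C7 is half changed at 57% of that stretch. Concerning the sequence, the blind forecast that C1-C9 would change before O2-C7 along the path has the numbers leaning its way: they put C1-C9 ahead, though not by enough on every measure for a firm call.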